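The starting ether `[CH2:7]=[CH:6][O:2][CH2:1]/[CH:5]=[CH:9]/c1ccoc1` consists of two unsaturated arms joined at O2. One arm is a vinyl group: C6 is bonded to O2, and C7 is an unsubstituted methylene end. The other arm is an allyl chain: C1 is a methylene group on O2, and C5 and C9 are the carbons of its double bond. A furan ring, a five-membered ring with one oxygen, is bonded to C9. The double bond is drawn trans, with the furan ring and C1 on opposite sides. The furan ring is the only substituent on the chain, and none of its bonds stands among those that change.

C7 and C9 are the two chain ends, and a bond between them closes a ring of six atoms: C1, O2, C6, C7, C9 and C5. This is a Claisen rearrangement. C7-C9 forms and O2-C1 breaks. C6-O2 rises to a double bond, and C1-C5 rises to a double bond. C7-C6 drops to a single bond, and C5-C9 drops to a single bond. The product `[CH2:1]=[CH:5][C@@H:9]([CH2:7][CH:6]=[O:2])c1ccoc1` is an aldehyde, and C9 now carries the furan ring and a vinyl group as a stereocentre. The labelled reaction is `c1cc(/[CH:9]=[CH:5]/[CH2:1][O:2][CH:6]=[CH2:7])co1>>c1cc([C@H:9]([CH2:7][CH:6]=[O:2])[CH:5]=[CH2:1])co1`.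

Both paths make and break the same bonds and run from the same reactant to the same product. They go by the shape of the six-membered ring at the transition state: one is the chair path, the other the boat path.

What would one expect from the structures? The forecaster reasoned that on the chair path the furan ring on C9 would take a pseudo-equatorial position at essentially no cost. On the boat path the two fragments would lie eclipsed over one another. The furan ring should also stand closer to the forming carbon-carbon bond there, and its pi system would add repulsion. The forecaster argued that no ring fusion or cyclic constraint would push the chain out of the chair. The forecaster judged that the unsubstituted vinyl end would leave the chair preference of the parent rearrangement intact, and that the furan ring would add to it. The forecaster expected that the chair path would have the lower barrier, and it guessed a figure for the gap between the two barriers.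

The level is ωB97M-V/def2-TZVP//B3LYP-D3(BJ)/def2-SVP in the gas phase and the energies are given in electronic energy, unless something else is named; a barrier is counted from the reactant at its lowest located minimum. On the order of the two paths, the blind forecast that the chair path would have the lower barrier holds: the barrier in electronic energy above the reactant at its lowest located minimum at ωB97M-V/def2-TZVP//B3LYP-D3(BJ)/def2-SVP in the gas phase on the boat path, 38.1 kcal/mol, is higher than that on the chair path, 33.9 kcal/mol. The blind forecast of 5.0 kcal/mol for the gap by which the chair path would lie below the other, both barriers taken in electronic energy above the reactant at its lowest located minimum at ωB97M-V/def2-TZVP//B3LYP-D3(BJ)/def2-SVP in the gas phase, came out 0.8 kcal/mol too large, which counts as a hit.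

In the calculation, the barrier in electronic energy above the reactant at its lowest located minimum at ωB97M-V/def2-TZVP//B3LYP-D3(BJ)/def2-SVP in the gas phase of the chair path lies 4.2 kcal/mol below that of the boat path. The chair path is favoured over the boat path, of the paths computed. Where does the reaction end in energy? The reaction energy in electronic energy between the separate, relaxed molecules of the two sides at ωB97M-V/def2-TZVP//B3LYP-D3(BJ)/def2-SVP in the gas phase on the boat path, -13.0 kcal/mol, and that on the chair path, -13.0 kcal/mol, are about the same.

The two transition states now come under inspection. For the bonds and atoms at these saddle points, the charges are IAO charges and the bond orders are of Wiberg's kind, in the IAO basis, at B3LYP-D3(BJ)/def2-SVP. How far along the path do the two structures stand? The transition state is central in both paths. Between the two bonds that carry the rearrangement, at the chair transition state, C7-C9 is less advanced than O2-C1. Turning to the other shape, at the boat transition state, C7-C9 is less advanced than O2-C1. The synchronicity of the two structures is the next contrast: the synchronicity at the boat transition state, 0.59, is smaller than that at the chair transition state, 0.66. The two paths are about the same in the mean share of their change in bond order that the two forming and breaking bonds have made, the charge on O2, the charge on C1 and the charge on C9, all at the transition state. The atom at the vinyl end comes next, with C7 with a charge of -0.32 e at the chair transition state beside C7 with a charge of -0.34 e at the boat transition state. As a second reading of the barriers, the barrier in electronic energy above the reactant at its lowest located minimum at B3LYP-D3(BJ)/def2-SVP in the gas phase on the chair path, 28.5 kcal/mol, is lower than that on the boat path, 31.5 kcal/mol.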